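Reading `N[O:5][C:9](=O)[NH:7][CH:4]=O>>O=[C:9]=[NH:7].N[O:5][CH:4]=O` as drawn: C9 is a carbonyl carbon with three neighbours, its doubly bonded oxygen, O5 and N7. O5 links C9 to an amino group. N7 carries one hydrogen and links C9 to C4. C4 is a formyl carbon, with one hydrogen and one doubly bonded oxygen. Nothing in the step carries a formal charge.

The steps of its class are taken from two public data sets and computed anew: those in which the same pattern of bonds between the same elements forms, breaks and changes in order.

Note to self: one molecule in, two molecules out. The reactant `N[O:5][C:9](=O)[NH:7][CH:4]=O` is an open chain with no ring drawn in it, and the whole change sits on the stretch O5, C9, N7, C4, four atoms in a row. C4 and O5 are the two ends of that stretch, and C4-O5 forms between them. N7-C4 breaks, which takes the formyl carbon off N7. C9-O5 breaks as well, which takes the oxygen and its amino group off C9. So that makes one bond formed and two broken, all in the same step. N7-C9 rises to a double bond, as the drawn product shows. At the saddle point the reacting atoms form a ring of four atoms: C4, O5, C9 and N7.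

What is new on the product side: `[NH:7]=[C:9]=O` is isocyanic acid, where C9 now bears two double bonds, one to N7 and one to its own oxygen. In `N[O:5][CH:4]=O`, the formyl carbon C4 now bears O5 in place of N7, and O5 still carries the amino group.

On geometries from B3LYP-D3(BJ)/def2-SVP throughout: electronic energies in the gas phase, with barriers from the minimum at the reactant end of the path.

Between M06-2X/def2-TZVP and ωB97M-V/def2-TZVP this step's barrier moves by -2.1 kcal/mol: from 58.4 kcal/mol to 56.3 kcal/mol.

Eight of ten of the 143 steps of its class computed alike show a move between -3.8 kcal/mol and -2.0 kcal/mol, with a median of -3.2 kcal/mol: this step lies inside that span.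

A next step of this class computed alike: its barrier at M06-2X/def2-TZVP plus the class's median, give or take 1.2 kcal/mol, is what to expect at ωB97M-V/def2-TZVP: it held in eight of ten or more of these steps.

This step's own sum, 55.2 kcal/mol, misses its barrier at ωB97M-V/def2-TZVP by 1.1 kcal/mol: within the allowance; with nothing added the two barriers lie 2.1 kcal/mol apart; this step is one of the 143 steps counted.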